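Two bonds have to be made in `C=C[N:5]=[N+:8]=[N-:6].CCC[C:9]#[C:1]C>>C=C[n:5]1[n:8][n:6][c:9](CCC)[c:1]1C`: N5-C1 and N6-C9. The drawing marks no bond as broken. N5 and N6 are the two ends of the azide that reach the alkyne, with N5 carrying the vinyl group and N8 standing between them. Of the alkyne carbons, C1 carries the methyl group and C9 the propyl chain. The formal charges on N8 and N6 of the open chain are gone in the product, where N5, N8, N6, C9 and C1 form a five-membered ring. The former triple bond C1-C9 and the bond N8-N6 are now ring bonds. The step drawn here, read from left to right, is a 1,3-dipolar cycloaddition of an azide to an alkyne.

The saddle point of this step and the minima on both sides were optimised at B3LYP-D3(BJ)/def2-SVP in the gas phase; each other level in this account is a single point on those geometries. How high is the barrier on those geometries, and how far does the number differ from one level to another? For what comes next, unless the sentence names something else, read every energy as electronic energy at B3LYP-D3(BJ)/def2-SVP in the gas phase and every barrier as measured from the separated molecules.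

The shifts come level by level. One level keeps the functional of the geometry's level and exchanges the basis set. With B3LYP-D3(BJ)/def2-SVP as the reference, B3LYP-D3(BJ)/6-31G(d)//B3LYP-D3(BJ)/def2-SVP gives a barrier, counted from the separated molecules, that is 1.1 kcal/mol lower, in electronic energy in the gas phase. Two further levels keep the basis set of the geometry's level and exchange the functional. With B3LYP-D3(BJ)/def2-SVP as the reference, PBE0-D3(BJ)/def2-SVP//B3LYP-D3(BJ)/def2-SVP moves the barrier, counted from the separated molecules, by no more than 0.3 kcal/mol, in electronic energy in the gas phase: the two values count as about the same. With B3LYP-D3(BJ)/def2-SVP as the reference, ωB97X-D/def2-SVP//B3LYP-D3(BJ)/def2-SVP gives a barrier, counted from the separated molecules, that is 4.5 kcal/mol higher, in electronic energy in the gas phase. The next level keeps that last functional and exchanges the basis set once more. With B3LYP-D3(BJ)/def2-SVP as the reference, ωB97X-D/def2-TZVP//B3LYP-D3(BJ)/def2-SVP gives a barrier, counted from the separated molecules, that is 8.2 kcal/mol higher, in electronic energy in the gas phase. Functional and basis set both differ at the final level of the series. With B3LYP-D3(BJ)/def2-SVP as the reference, ωB97M-V/def2-TZVP//B3LYP-D3(BJ)/def2-SVP gives a barrier, counted from the separated molecules, that is 6.3 kcal/mol higher, in electronic energy in the gas phase.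

Now the barriers themselves, in the same order of levels. The geometry's own level assigns the step a 14.9 kcal/mol barrier above the separated molecules, in electronic energy at B3LYP-D3(BJ)/def2-SVP in the gas phase. With the basis set exchanged, the entry is a 13.8 kcal/mol barrier above the separated molecules, in electronic energy at B3LYP-D3(BJ)/6-31G(d)//B3LYP-D3(BJ)/def2-SVP in the gas phase. The first exchanged functional brings a 15.2 kcal/mol barrier above the separated molecules, in electronic energy at PBE0-D3(BJ)/def2-SVP//B3LYP-D3(BJ)/def2-SVP in the gas phase. Next comes a 19.4 kcal/mol barrier above the separated molecules, in electronic energy at ωB97X-D/def2-SVP//B3LYP-D3(BJ)/def2-SVP in the gas phase. The same functional with the other basis set yields a 23.1 kcal/mol barrier above the separated molecules, in electronic energy at ωB97X-D/def2-TZVP//B3LYP-D3(BJ)/def2-SVP in the gas phase. The series closes with a 21.2 kcal/mol barrier above the separated molecules, in electronic energy at ωB97M-V/def2-TZVP//B3LYP-D3(BJ)/def2-SVP in the gas phase.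

The other end of the path poses its own question: how much energy separates the two sides at each level? The geometry's own level assigns the step a reaction energy of -70.3 kcal/mol between the separate, relaxed molecules of the two sides, in electronic energy at B3LYP-D3(BJ)/def2-SVP in the gas phase. Exchanging the basis set yields a reaction energy of -71.9 kcal/mol between the separate, relaxed molecules of the two sides, in electronic energy at B3LYP-D3(BJ)/6-31G(d)//B3LYP-D3(BJ)/def2-SVP in the gas phase. The next entry is a reaction energy of -79.1 kcal/mol between the separate, relaxed molecules of the two sides, in electronic energy at PBE0-D3(BJ)/def2-SVP//B3LYP-D3(BJ)/def2-SVP in the gas phase. Then comes a reaction energy of -77.1 kcal/mol between the separate, relaxed molecules of the two sides, in electronic energy at ωB97X-D/def2-SVP//B3LYP-D3(BJ)/def2-SVP in the gas phase. The same functional with the other basis set yields a reaction energy of -69.9 kcal/mol between the separate, relaxed molecules of the two sides, in electronic energy at ωB97X-D/def2-TZVP//B3LYP-D3(BJ)/def2-SVP in the gas phase. The final entry is a reaction energy of -71.1 kcal/mol between the separate, relaxed molecules of the two sides, in electronic energy at ωB97M-V/def2-TZVP//B3LYP-D3(BJ)/def2-SVP in the gas phase.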